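Student: If I keep one saddle point and change only the level of theory, how far does its barrier differ?

Tutor: Let us begin with the molecule and the step it undergoes. Here is the reaction as drawn: `C=[CH:3][C:8](=[O:7])/[N:1]=[C:2](/N)O>>C=[CH:3][C:2](N)(O)[N:1]=[C:8]=[O:7]`. On the left, the vinyl group is attached through C3 to C8. C8 carries the carbonyl oxygen O7 and is joined to N1. N1 is doubly bonded to C2, and C2 carries an amino group and a hydroxyl group. On the right, C3 stands on C2, which still holds the amino and hydroxyl groups, and N1, C8 and O7 make up an isocyanate group.

Now read the changes off the drawing. C2-C3 forms and C8-C3 breaks, so the vinyl group moves from C8 to C2. C8-N1 rises to a double bond, and C2-N1 drops to a single bond. At the saddle point of this step, four of the five labelled atoms form a ring, and C8-O7, a bond that changes only in its computed order, lies outside it.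

The saddle point and the minima on both sides were optimised at B3LYP-D3(BJ)/def2-SVP. Every other level here is a single point on those geometries. The structures stay fixed throughout, and only the level used for the energy changes. That leaves two questions open for each level: which way does the barrier shift, and how high is it?

What follows is electronic energy at B3LYP-D3(BJ)/def2-SVP in the gas phase wherever nothing else is named, with each barrier counted from the minimum at the reactant end of the path.

Begin with the level that keeps the same basis set. In electronic energy in the gas phase, the change from B3LYP-D3(BJ)/def2-SVP to B3LYP/def2-SVP//B3LYP-D3(BJ)/def2-SVP raises the barrier, counted from the minimum at the reactant end of the path, by 1.4 kcal/mol.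

Now take a different functional and a different basis set. In electronic energy in the gas phase, the change from B3LYP-D3(BJ)/def2-SVP to M06-2X/def2-TZVP//B3LYP-D3(BJ)/def2-SVP moves the barrier, counted from the minimum at the reactant end of the path, by 1.0 kcal/mol, which counts as about the same.

One more functional remains, on that second basis set. In electronic energy in the gas phase, the change from B3LYP-D3(BJ)/def2-SVP to ωB97M-V/def2-TZVP//B3LYP-D3(BJ)/def2-SVP lowers the barrier, counted from the minimum at the reactant end of the path, by 1.6 kcal/mol.

And how high is the barrier itself at each of these levels? Keeping the structures of the saddle point and of the minima on both sides as B3LYP-D3(BJ)/def2-SVP gave them, the barrier in electronic energy above the minimum at the reactant end of the path in the gas phase is 80.5 kcal/mol at B3LYP-D3(BJ)/def2-SVP, 81.9 kcal/mol at B3LYP/def2-SVP, 79.6 kcal/mol at M06-2X/def2-TZVP and 79.0 kcal/mol at ωB97M-V/def2-TZVP.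

What about the energy between the two ends of the path, taken level by level in the same order? The calculation gives a 28.8 kcal/mol reaction energy in electronic energy between the minima at the two ends of the path at B3LYP-D3(BJ)/def2-SVP in the gas phase. Next comes a 29.4 kcal/mol reaction energy in electronic energy between the minima at the two ends of the path at B3LYP/def2-SVP//B3LYP-D3(BJ)/def2-SVP in the gas phase. Then there is a 23.9 kcal/mol reaction energy in electronic energy between the minima at the two ends of the path at M06-2X/def2-TZVP//B3LYP-D3(BJ)/def2-SVP in the gas phase. The last of the four is a 24.3 kcal/mol reaction energy in electronic energy between the minima at the two ends of the path at ωB97M-V/def2-TZVP//B3LYP-D3(BJ)/def2-SVP in the gas phase.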